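The bonds to be made and broken are read from the drawn reaction `C[C:1]1(C)[CH:3]=[CH:2][C:8](C2CC2)=[CH:4][S:7]1>>C[C:1](C)=[CH:3]/[CH:2]=[C:8](/C1CC1)[CH:4]=[S:7]`: S7-C1 breaks, and no two atoms that stand apart in the reactant become bonded. The reactant is a ring of six atoms in which the sulfur S7 is joined to the saturated carbon C1 on one side and to the alkene carbon C4 on the other. C1 carries two methyl groups. From C1 the ring runs through C3 and C2, joined by a double bond, to C8 and C4, joined by the second double bond; C3, C2 and C4 each carry one hydrogen, and C8 carries a cyclopropyl group. With the ring open, the double bonds shift along the chain of atoms: C3-C2 and C8-C4 each drop to a single bond, while C1-C3, C2-C8 and S7-C4 each rise to a double bond. The product is an open-chain thiocarbonyl compound: S7 now bears C4 alone, and C1 stands at the far end of the carbon chain, bonded to C3 and its two methyl groups.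

This reaction's class has a card (a summary in numbers, counted over reactions of one class), which rests on 37 reactions of our own computing; each is, as drawn, a six-electron ring opening of a 2H-thiopyran, in which the bond from sulfur to the saturated ring carbon breaks, to an open-chain thiocarbonyl compound with a cis middle double bond; all of them start from 2,2-dimethyl-2H-thiopyran, a 2,2-dimethyl-2H-thiopyran with one further group at position 3, 4, 5 or 6, or a 2H-thiopyran whose only group stands at position 6. Measured from the minimum at the reactant end of the path, every barrier here is an electronic energy at ωB97M-V/def2-TZVP//B3LYP-D3(BJ)/def2-SVP in the gas phase. The card's barriers have a median of 31.6 kcal/mol; eight of ten lie between 30.2 kcal/mol and 32.4 kcal/mol. The card's test on itself: each member is left out in turn and given the median of the others; the mean absolute error is 1.2 kcal/mol, and 89% of the estimates lie within two kcal/mol. The other members' median gives this reaction 31.5 kcal/mol. Computed, this reaction's barrier comes to 32.8 kcal/mol. Against the card's middle eight tenths this barrier lies over the span's upper end. The estimate is 1.3 kcal/mol too low; this miss is about as large as the card's mean error, 1.2 kcal/mol. At the saddle point, for S7-C1 eight of ten of the card's reactions have 2.61 Å to 2.70 Å, the card estimates 2.65 Å, and the calculation gives 2.62 Å.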